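One group is exchanged and nothing else. In `N[CH2:4][C-:7]=[NH2+:5]` an amino group stands on C4; in `C[CH2:4][C-:7]=[NH2+:5]` a methyl group stands there. C4 is itself a reacting atom: it carries H4, and H4 moves to the neighbouring carbon C7, as `N[CH2:4][C-:7]=[NH2+:5]>>N/[CH:4]=[CH:7]\[NH2:5]` shows for the amino member. C4-H4 breaks and C7-H4 forms. C4, C7 and H4 make up a ring of three atoms at the transition state, and N5 stays outside that ring. The varied group therefore sits directly on the atom that gives up the hydrogen.

What has to be known? How high is each barrier? How far has each of the two bonds to H4 changed at the saddle point? What charge do C4, H4 and C7 carry there? Where does each step end?

An energy needs its convention before it can be read: unless something else is named, an energy here is an electronic energy at ωB97M-V/def2-TZVP on geometries from B3LYP-D3(BJ)/def2-SVP in the gas phase, and a barrier is counted from the minimum at the reactant end of the path. With that settled, the calculation finds that from the methyl member to the amino member the barrier in electronic energy above the minimum at the reactant end of the path at ωB97M-V/def2-TZVP//B3LYP-D3(BJ)/def2-SVP in the gas phase goes down by 2.8 kcal/mol, from 27.9 kcal/mol to 25.1 kcal/mol.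

A barrier alone says nothing about the saddle point, and a sceptic wants the bonds. Here too a convention is needed: by bond order is meant the Wiberg bond order in the IAO basis, by charge the IAO charge, at B3LYP-D3(BJ)/def2-SVP. The group stands on C4. The bond to ask about is C4-H4, the one that breaks. In the computed bond orders, the share of its change in bond order that C4-H4 has made at the transition state of the methyl member, 54%, and that at the transition state of the amino member, 51%, are about the same. Then comes the bond at the other end of the shift, C7-H4, the one that forms. For this bond, the share of its change in bond order that C7-H4 has made at the transition state of the methyl member, 50%, is larger than that at the transition state of the amino member, 44%. As for the place of the saddle point on the path, the transition state is central in both members.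

Now the charges, atom by atom, beginning again at the carbon that bears the varied group. On that atom, the charge on C4 at the transition state of the methyl member, -0.18 e, is more negative than that at the transition state of the amino member, -0.07 e. What of the hydrogen in flight? Its population analysis says that the charge on H4 at the transition state of the amino member, 0.18 e, is more negative than that at the transition state of the methyl member, 0.21 e. And the carbon that receives it? There, the charge on C7 at the transition state of the methyl member, -0.21 e, is more positive than that at the transition state of the amino member, -0.24 e.

Where does each step end? The products are `N/[CH:4]=[CH:7]\[NH2:5]` and `C/[CH:4]=[CH:7]\[NH2:5]`, each with a double bond drawn between C4 and C7. For the two ends of the path, the reaction energy in electronic energy between the minima at the two ends of the path at ωB97M-V/def2-TZVP//B3LYP-D3(BJ)/def2-SVP in the gas phase for the methyl member, -31.6 kcal/mol, is lower than that for the amino member, -30.3 kcal/mol.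

One check remains for anyone who asks what the barriers are at the level that supplied the geometries. The amino member has a 24.1 kcal/mol barrier in electronic energy above the minimum at the reactant end of the path at B3LYP-D3(BJ)/def2-SVP in the gas phase for the amino member. The methyl member has a 26.7 kcal/mol barrier in electronic energy above the minimum at the reactant end of the path at B3LYP-D3(BJ)/def2-SVP in the gas phase for the methyl member.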